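On seeing `CCCC(C)(N)C=O` drawn beside `CC1CC(C)(N)C1O`, the forecaster thought of a group transfer of the ene type with a saturated carbon as the donor of the hydrogen. The labelled reaction is `CC(N)(C[CH2:9]C)[CH:8]=[O:6]>>CC1(N)C[CH:9](C)[CH:8]1[OH:6]`. The drawn structures say what must happen. C9 is a carbon of the propyl chain that carries a methyl group and the hydrogen H9. C8 is the aldehyde carbon, and O6 is its oxygen. Between C9 and C8 lie a methylene carbon and the quaternary carbon that bears the amino group and a methyl group. In the product C9 is joined to C8, so a carbocycle of four carbons closes, and the former H9 stands on O6 as the hydrogen of a hydroxyl group. C9-C8 forms, O6-H9 forms, C9-H9 breaks, and C8-O6 drops to a single bond.

The forecaster reasoned that an unactivated carbon would give up its hydrogen only at a high price. It reasoned that the bond to H9 would have to be largely broken before the new bonds could pay anything back. The loss of the carbonyl pi bond was expected to add to the cost, and the small ring of the product was expected to add further. The substituents were thought to help only a little. In the forecaster's view the methyl group on C9 would steady the carbon that gives up the hydrogen, and the two groups on the quaternary carbon would help the chain to close. From these costs the forecaster inferred a barrier of the kind it associated with thermal ene-type processes of saturated donors. The forecaster judged that the step would cost energy overall, and it concluded that the saddle point would therefore lie late. At that point the hydrogen was expected to sit closer to oxygen than to carbon. The bond from C9 to H9 was expected to be considerably stretched, and the bond from O6 to H9 was expected to be almost complete.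

The geometry comes before the energy. In the optimised saddle point the reacting atoms C9, C8, O6 and H9 form a ring of four atoms. The hydrogen starts with C9-H9 at 1.10 Å at the reactant end of the path. In the four-atom ring the calculation finds C9-H9 at 1.44 Å at the transition state. On this distance, the forecast of 1.42 Å for C9-H9 came out 0.02 Å too short, which counts as a hit. The other contact of H9 is the one to oxygen, and the saddle point has O6-H9 at 1.34 Å. The forecast of 1.18 Å for O6-H9 came out 0.16 Å too short. For reference, the finished hydroxyl group shows O6-H9 at 0.97 Å at the product end of the path. The ring-closing contact appears as C9-C8 at 1.89 Å at the transition state, against C9-C8 at 1.56 Å at the product end of the path.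

Lengths alone say little on how far each bond has changed, and bond orders are the next thing to ask for. A convention is needed here: by bond order is meant the Wiberg bond order in the IAO basis, by charge the IAO charge, at B3LYP-D3(BJ)/def2-SVP. For the bond that breaks, C9-H9 stands at 75% of its change in bond order at the transition state. For the carbon-carbon bond of the ring, C9-C8 stands at 52% of its change in bond order. For the bond to oxygen, O6-H9 stands at 28% of its change in bond order. Over the set, on average the three forming and breaking bonds stand at 52% of their change in bond order. As to where the saddle point lies along the path, the blind forecast that the transition state would be late does not hold: the saddle point is central.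

The charges trace the hydrogen in flight. The computed structures show H9 with a charge of 0.12 e at the reactant end of the path and H9 with a charge of 0.38 e at the transition state. The oxygen that receives it appears as O6 with a charge of -0.38 e at the reactant end of the path and O6 with a charge of -0.64 e at the transition state.

What remains is the height of the climb. For the energies, the level is ωB97M-V/def2-TZVP//B3LYP-D3(BJ)/def2-SVP in the gas phase and the energies are given in electronic energy, unless something else is named; a barrier is counted from the minimum at the reactant end of the path. The two ends of the path are separated by an 8.3 kcal/mol reaction energy in electronic energy between the minima at the two ends of the path at ωB97M-V/def2-TZVP//B3LYP-D3(BJ)/def2-SVP in the gas phase. Two other functionals applied to the same structures are quoted beforehand. One yields a barrier of 83.6 kcal/mol in electronic energy above the minimum at the reactant end of the path at B3LYP-D3(BJ)/def2-SVP in the gas phase. The other yields a barrier of 83.3 kcal/mol in electronic energy above the minimum at the reactant end of the path at M06-2X/def2-TZVP//B3LYP-D3(BJ)/def2-SVP in the gas phase. The reference value for this ring closure is a barrier of 82.9 kcal/mol in electronic energy above the minimum at the reactant end of the path at ωB97M-V/def2-TZVP//B3LYP-D3(BJ)/def2-SVP in the gas phase. Set against that value, the blind forecast of 62.0 kcal/mol for the barrier in electronic energy above the minimum at the reactant end of the path at ωB97M-V/def2-TZVP//B3LYP-D3(BJ)/def2-SVP in the gas phase came out 20.9 kcal/mol too low.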